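`[CH2:8]=[N+:5]=[N-:7].CC(C)[C:6]#[CH:2]>>CC(C)[C:6]1=[CH:2][CH2:8][N:5]=[N:7]1`

`CC[CH:8]=[N+:5]=[N-:7].CC(C)[C:6]#[CH:2]>>CC[C@H:8]1[N:5]=[N:7][C:6](C(C)C)=[CH:2]1`

Taken from left to right as drawn, the one reaction is a 1,3-dipolar cycloaddition of a diazo compound to an alkyne and so is the other.

The hydrogen member and the ethyl member have the same alkyne on the left-hand side: a triple bond between C6, which bears an isopropyl group, and C2, which bears a hydrogen. Beside it stands a diazo compound, an unbranched chain of C8, N5 and N7, with a formal positive charge on N5 and a formal negative charge on N7. In the hydrogen member, C8 carries two hydrogens; in the ethyl member, it carries one hydrogen and the ethyl group. The right-hand side of each reaction is one neutral molecule with a five-membered ring, its atoms running C8, N5, N7, C6, C2 and back to C8. The bonds C8-C2 and N7-C6 are new there. C8-N5 drops to a single bond, and C2-C6 is a double bond where the left-hand side has a triple bond. No pair of bonded atoms is parted. The one group that is changed is the ethyl group, which stands where the hydrogen member has a hydrogen. On both sides it sits directly on C8, an atom whose bonds change: at the end of the diazo chain on the left, and on the ring atom bonded to C2 and N5 on the right.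

Either member's reaction energy is a difference between the separate, relaxed molecules of the two sides: right-hand side less left-hand side; reaction energies are ranked with their signs, the more negative being the lower, and not ranked at 1.0 kcal/mol or less apart; the structures of reactants and products were optimised once, at B3LYP-D3(BJ)/def2-SVP, and their harmonic frequencies come from that level too; what is compared throughout is the reaction energy at B3LYP-D3(BJ)/def2-SVP in the gas phase; the conditions behind a free energy are an ideal gas at 1 atm for each molecule, and 298.15 K; a product that is one molecule has less free motion than the two reactants had, and only the free energy counts that loss of entropy. The hydrogen member's reaction energy in electronic energy amounts to -56.1 kcal/mol, the ethyl member's to -57.7 kcal/mol; the difference comes to 1.6 kcal/mol, and the lower value belongs to the ethyl member. The reaction energies in free energy are -38.4 kcal/mol (the hydrogen member) and -39.0 kcal/mol (the ethyl member): a difference of 0.6 kcal/mol, too close to call. On paper, the ethyl member's reaction forwards and the hydrogen member's backwards add up to an exchange, whose energy is the ethyl member's reaction energy less the hydrogen member's. Between electronic energy and free energy the shifts in reaction energy are +17.7 kcal/mol for the hydrogen member, +18.7 kcal/mol for the ethyl member: the difference goes from -1.6 kcal/mol to -0.6 kcal/mol, a change of 1.0 kcal/mol. From 315 reactions of this class 329 pairs were formed and counted: by size, reaction energies shift by 17.5 kcal/mol in the median and differences change by 0.5 kcal/mol; eight in ten differences change by no more than 1.3 kcal/mol; ranking is possible in electronic energy for 261 pairs: in free energy the ranking comes out the same in 231, opposite in none, too close to call in 30; this pair is part of that count. If a further pair from the class is to be judged, no correction is applied: the difference in electronic energy is taken over in free energy, and eight times out of ten that misses by 1.3 kcal/mol or less; the ranking is kept in 231 of 261 ranked pairs; for a single reaction energy the median shift is 17.5 kcal/mol, two times the difference's 0.5 kcal/mol or more; whether the harmonic treatment is right in itself, these counts do not say. This pair's own difference changes by 1.0 kcal/mol between the two settings, within the rule's 1.3 kcal/mol; in electronic energy the lower reaction energy belongs to the ethyl member; in free energy the call is too close.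

How often such an estimate holds was counted on some computed cases of the class; for further cases it may hold less often.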